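`CC(=O)O/[CH:9]=[CH:5]/[CH2:4][O:3][CH:7]=[CH2:2]`

One bond has to be made, C2-C9, and one has to be broken, O3-C4. The starting molecule is `CC(=O)O/[CH:9]=[CH:5]/[CH2:4][O:3][CH:7]=[CH2:2]`, in which O3 links the vinyl group C7, C2 to the allylic methylene C4, and the acetoxy group stands on C9.

What happens to the bonds in between? In the product `CC(=O)O[C@H:9]([CH2:2][CH:7]=[O:3])[CH:5]=[CH2:4]` the drawn structure gives the answer. C7-O3 rises to a double bond and turns C7 into an aldehyde carbon. C4-C5 rises to a double bond as well, which leaves a terminal vinyl group. C2-C7 drops to a single bond, and C5-C9 drops to a single bond, so C9 becomes a stereocentre bearing the acetoxy group.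

Which atoms take part at the saddle point, and in what shape? The reacting atoms C2, C7, O3, C4, C5 and C9 form a ring of six atoms there, and the optimised saddle point has it as a boat.

How high does this saddle point lie, and where does the product end up? An energy needs its convention: the level is B3LYP-D3(BJ)/def2-SVP in the gas phase and the energies are given in electronic energy, unless something else is named; a barrier is counted from the reactant at its lowest located minimum. On the geometry's own level the calculation finds a 30.1 kcal/mol barrier in electronic energy above the reactant at its lowest located minimum at B3LYP-D3(BJ)/def2-SVP in the gas phase. For the product side it comes to a reaction energy of -15.6 kcal/mol in electronic energy between the separate, relaxed molecules of the two sides at B3LYP-D3(BJ)/def2-SVP in the gas phase.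

What does the next level say for the same optimised structures? Single points on them yield a 33.7 kcal/mol barrier in electronic energy above the reactant at its lowest located minimum at PBE0-D3(BJ)/def2-SVP//B3LYP-D3(BJ)/def2-SVP in the gas phase. As for the shift, going from B3LYP-D3(BJ)/def2-SVP to PBE0-D3(BJ)/def2-SVP//B3LYP-D3(BJ)/def2-SVP, in electronic energy in the gas phase, raises the barrier, counted from the reactant at its lowest located minimum, by 3.6 kcal/mol. Beside it stands a reaction energy of -16.1 kcal/mol in electronic energy between the separate, relaxed molecules of the two sides at PBE0-D3(BJ)/def2-SVP//B3LYP-D3(BJ)/def2-SVP in the gas phase.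

And the third level, whose name differs in both of its parts? Here the result is a 36.6 kcal/mol barrier in electronic energy above the reactant at its lowest located minimum at ωB97M-V/def2-TZVP//B3LYP-D3(BJ)/def2-SVP in the gas phase. The product side has a reaction energy of -16.8 kcal/mol in electronic energy between the separate, relaxed molecules of the two sides at ωB97M-V/def2-TZVP//B3LYP-D3(BJ)/def2-SVP in the gas phase. Against the geometry's own level, going from B3LYP-D3(BJ)/def2-SVP to ωB97M-V/def2-TZVP//B3LYP-D3(BJ)/def2-SVP, in electronic energy in the gas phase, raises the barrier, counted from the reactant at its lowest located minimum, by 6.5 kcal/mol.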